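`CC(C)[O:9][C:5]1(CC2OCCO2)[N:8]=[N:7]1`

Let's start with what sits around the reacting atoms. C5 is joined to both N7 and N8, and those two nitrogens are joined to each other by a double bond. C5 carries two further groups. One is an isopropyl group, attached through the oxygen O9. The other is a methylene group, and that methylene leads on to a five-membered ring with two oxygen atoms in it. Here is the step as drawn: `CC(C)[O:9][C:5]1(CC2OCCO2)[N:8]=[N:7]1>>CC(C)[O:9][C:5]CC1OCCO1.[N:8]#[N:7]`. The step drawn here, read from left to right, is a loss of dinitrogen from a diazirine to a carbene.

Comparing the two sides, we see that C5-N8 and C5-N7 break in the same step. N8-N7 is drawn double on the left and triple on the right. O9 stays on C5, and so does the methylene, and the ring with the two oxygens comes through untouched.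

So three questions stand on the board. How high is the saddle point between these two ends? How far does that height move when we change the kind of energy we quote? And where do the products lie against the reactant?

We settle one convention now: unless the sentence names something else, read every energy as electronic energy at ωB97M-V/def2-TZVP on geometries from B3LYP-D3(BJ)/def2-SVP in the gas phase and every barrier as measured from the reactant at its lowest located minimum. Our first entry for the diazirine is a barrier that comes to 29.4 kcal/mol above the reactant at its lowest located minimum, in electronic energy at ωB97M-V/def2-TZVP//B3LYP-D3(BJ)/def2-SVP in the gas phase.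

Now we walk through the kinds of energy, one term at a time. Zero-point energy is the vibrational energy a molecule retains even in its lowest vibrational state. With that term in place, we write down a barrier that comes to 27.3 kcal/mol above the reactant at its lowest located minimum, in electronic energy with zero-point energy at ωB97M-V/def2-TZVP//B3LYP-D3(BJ)/def2-SVP in the gas phase. Next on the board goes a barrier that comes to 27.5 kcal/mol above the reactant at its lowest located minimum, in enthalpy at ωB97M-V/def2-TZVP//B3LYP-D3(BJ)/def2-SVP in the gas phase. The free energy row carries a barrier that comes to 26.8 kcal/mol above the reactant at its lowest located minimum, in free energy (harmonic, 1 atm) at ωB97M-V/def2-TZVP//B3LYP-D3(BJ)/def2-SVP in the gas phase. For the low modes we enter a barrier that comes to 26.9 kcal/mol above the reactant at its lowest located minimum, in free energy (low modes after Grimme, 1 atm) at ωB97M-V/def2-TZVP//B3LYP-D3(BJ)/def2-SVP in the gas phase.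

Last is the standard state. The harmonic row there stands at a barrier that comes to 26.8 kcal/mol above the reactant at its lowest located minimum, in free energy (harmonic, 1 M) at ωB97M-V/def2-TZVP//B3LYP-D3(BJ)/def2-SVP in the gas phase. The low-mode row there comes out as a barrier that comes to 26.9 kcal/mol above the reactant at its lowest located minimum, in free energy (low modes after Grimme, 1 M) at ωB97M-V/def2-TZVP//B3LYP-D3(BJ)/def2-SVP in the gas phase.

Now we turn to the other end of the path. The products are the carbene `CC(C)O[C]CC1OCCO1` and dinitrogen `N#N`. The step shows a 2.1 kcal/mol reaction energy between the minima at the two ends of the path, in electronic energy at B3LYP-D3(BJ)/def2-SVP in the gas phase. The path has a -3.0 kcal/mol reaction energy between the minima at the two ends of the path, in electronic energy at ωB97M-V/def2-TZVP//B3LYP-D3(BJ)/def2-SVP in the gas phase.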